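`C[N:8]([CH:6]=[O:1])[SiH:9](C)C>>C/[N:8]=[CH:6]/[O:1][SiH:9](C)C`

`C[N:8]([C:6](C1CC1)=[O:1])[SiH:9](C)C>>C/[N:8]=[C:6](\C1CC1)[O:1][SiH:9](C)C`

Read from left to right, both reactions drawn here are of one class: each is a 1,3-shift of a silyl group from nitrogen to oxygen.

The single change between the two structures is the group on C6: a hydrogen atom in the hydrogen member, a cyclopropyl group in the cyclopropyl member. That cyclopropyl group is a three-carbon ring, tied to the carbonyl carbon through one ring carbon. Each reactant is an amide with silicon on its nitrogen: the hydrogen member is a formamide, the cyclopropyl member a cyclopropanecarboxamide. N8 carries a methyl group and the dimethylsilyl group, and Si9 carries its own hydrogen and two methyl groups. C6 is the carbonyl carbon and O1 the carbonyl oxygen. In both reactions the Si9-N8 bond breaks and the Si9-O1 bond forms. The C6-O1 bond drops to a single bond and the N8-C6 bond rises to a double bond. The varied group sits directly on C6, which stands next to N8 and O1, the two atoms that lose and gain the bond to Si9. Each product is a silyl imidate, with the dimethylsilyl group on O1 and the methyl group on N8.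

A gap is called only where it is larger than 1.0 kcal/mol; both members' barriers are counted from the reactant at its lowest located minimum; the kind of energy and the level stay the same throughout: electronic energy, at B3LYP-D3(BJ)/def2-SVP; each structure is the one optimised in the gas phase, with the solvent model added by a single-point calculation.

For the hydrogen member the barrier in the gas phase is 20.0 kcal/mol, for the cyclopropyl member it is 15.0 kcal/mol; the cyclopropyl member's is the lower by 5.0 kcal/mol.

In a conductor-like polarizable continuum model of toluene the barrier is 19.9 kcal/mol for the hydrogen member and 15.2 kcal/mol for the cyclopropyl member; between the two lies a gap of 4.7 kcal/mol, the cyclopropyl member being the lower.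

From the gas phase to the conductor-like model of toluene the hydrogen member's barrier moves by -0.1 kcal/mol and the cyclopropyl member's by +0.2 kcal/mol; with its sign, as the cyclopropyl member's barrier less the hydrogen member's, the gap reads -5.0 kcal/mol and then -4.7 kcal/mol: a move of 0.3 kcal/mol.

Over 244 counted pairs, made of 171 reactions of this class, a gap moves by 0.1 kcal/mol in the median where a barrier moves by 0.4 kcal/mol (sizes alone), and by 0.3 kcal/mol or less in eight pairs of ten; the order that is called in the gas phase, in 162 pairs, stands in the conductor-like model of toluene in 155, is turned round in none and is too close to call in 7; the count takes in this pair too.

With a further pair of the class in view, the gap in the conductor-like model of toluene is estimated as the gap in the gas phase, plus or minus 0.3 kcal/mol in eight cases of ten; the barriers themselves move at least twice as far: 0.4 kcal/mol in the median against 0.1 kcal/mol; none of these numbers says how accurate the continuum model is.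

Here the gap moves by 0.3 kcal/mol, which is within the allowance of 0.3 kcal/mol; the cyclopropyl member has the lower barrier in the gas phase and in the conductor-like model of toluene alike: the order holds.

How often such an estimate holds was counted on some computed cases of the class; for further cases it may hold less often.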